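An acetyl group and an ester group sit directly on the reacting carbons of the two molecules on the left of the drawing: `CC(=O)[C:3]#[N+:1][O-:6].CC[C:7]#[C:4]C(=O)OC>>CC[c:7]1[o:6][n:1][c:3](C(C)=O)[c:4]1C(=O)OC`. As drawn, from left to right, this step is a 1,3-dipolar cycloaddition of a nitrile oxide to an alkyne. The nitrile oxide `CC(=O)[C:3]#[N+:1][O-:6]` contains the reacting atoms C3, N1 and O6. C3 is triple-bonded to N1, which bears a formal positive charge, and O6 is singly bonded to N1 and bears a formal negative charge. The acetyl group sits on C3. The alkyne `CC[C:7]#[C:4]C(=O)OC` has its triple bond between C7 and C4, with an ethyl group on C7 and a methyl ester group on C4. The right side of the drawing holds one neutral molecule, the isoxazole `CC[c:7]1[o:6][n:1][c:3](C(C)=O)[c:4]1C(=O)OC`, built around a ring of five atoms. Two bonds form. C3-C4 joins the carbon bearing the acetyl group to the carbon bearing the ester group, and O6-C7 joins the oxygen to the carbon bearing the ethyl group. The formal charges on N1 and O6 are gone. Both triple bonds of the left side are absent from the right side. The geometries come from B3LYP-D3(BJ)/def2-SVP and stay the same at both levels; the comparison is of electronic energies in the gas phase; a reaction energy is the difference between the separate, relaxed molecules of the two sides. For this step the calculation gives a reaction energy of -86.4 kcal/mol at B3LYP-D3(BJ)/def2-SVP and of -79.5 kcal/mol at B3LYP-D3(BJ)/def2-TZVP: a shift of +6.9 kcal/mol. Within the class, over 231 counted steps, the same change of level shifts the reaction energy by +6.5 kcal/mol in the median, by +5.4 kcal/mol to +7.7 kcal/mol in eight of ten; among those counted, this step lies inside that span. On a further step of the class, add 6.5 kcal/mol to the value at B3LYP-D3(BJ)/def2-SVP, and the result estimates that step's reaction energy at B3LYP-D3(BJ)/def2-TZVP, allowing 1.2 kcal/mol, that span's farthest reach from its median; it is the shift's spread that the margin measures: how near either level comes to the true value is another matter. Worked on this step, -86.4 kcal/mol plus 6.5 kcal/mol makes -79.9 kcal/mol; at B3LYP-D3(BJ)/def2-TZVP the calculation gives -79.5 kcal/mol; the difference, 0.4 kcal/mol, is inside the margin. This step's reaction energy is better taken from ωB97M-V/def2-TZVP, which on the same geometries gives -91.0 kcal/mol.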